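The bonds that have to be made and broken carry their atom labels in the reaction as drawn: `C1CC1[N+:4](=[CH2:7])[O-:9].NC(=O)[CH:5]=[CH2:1]>>NC(=O)[C@H:5]1[O:9][N:4](C2CC2)[CH2:7][CH2:1]1`. As drawn, from left to right, this step is a 1,3-dipolar cycloaddition of a nitrone to an alkene.

Two bonds have to be made, C7-C1 and O9-C5, and each joins one end of the nitrone to one end of the alkene. Nothing comes apart entirely. What gives way is two double bonds: C7-N4 drops to a single bond, and C1-C5 drops to a single bond. No atom leaves either molecule, so everything in the two starting materials ends up in the one product.

Take the nitrone. As drawn, N4 carries the positive charge and O9 the negative one. N4 has three neighbours: the methylene carbon C7 through the double bond, O9 through a single bond, and a cyclopropyl group. That group is a three-membered carbon ring, and the list of bond changes leaves it untouched. C7 bears two hydrogens.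

Now the alkene. C1 is a methylene end with two hydrogens. C5 bears one hydrogen and a primary amide group, attached through the carbonyl carbon. The pairing as drawn puts the two methylene carbons, C7 and C1, next to each other, and puts O9 on the carbon that bears the amide group.

At the transition state the reacting atoms form a ring of five atoms, and that saddle point is endo, with the amide's carbonyl group s-cis to the reacting C1-C5 double bond.

The product is a saturated five-membered ring of O9, N4, C7, C1 and C5, closed by the two new bonds. N4 and O9 are now neutral, N4 keeps the cyclopropyl group, and C5 is a stereocentre bearing the amide group.

Electronic energies in the gas phase, barriers from the separated molecules; both levels on geometries from B3LYP-D3(BJ)/def2-SVP. Between B3LYP-D3(BJ)/def2-SVP and ωB97M-V/def2-TZVP this step's barrier moves by +5.8 kcal/mol: from 4.6 kcal/mol to 10.4 kcal/mol. Eight of ten of the 299 steps of its class computed alike show a move between +4.1 kcal/mol and +6.8 kcal/mol, with a median of +5.3 kcal/mol: this step lies inside that span. For a next step of this class computed alike: add the class's median to the barrier at B3LYP-D3(BJ)/def2-SVP and allow for 1.5 kcal/mol: so near the sum came to the barrier at ωB97M-V/def2-TZVP in eight of ten or more of these steps. This step's own sum, 9.9 kcal/mol, misses its barrier at ωB97M-V/def2-TZVP by 0.5 kcal/mol: within the allowance.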